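What the forecaster had before it in this case were the structures of the two sides, the bonds that change, the level of theory and the medium. Any number of the calculation lay outside its view, whether an energy or a distance. Its starting point was the step as drawn: `Fc1ccccc1/[CH:6]=[CH:5]/[CH2:8][O:2][C:3](C(Cl)(Cl)Cl)=[NH:9]>>Fc1ccccc1[C@H:6]([NH:9][C:3](C(Cl)(Cl)Cl)=[O:2])[CH:5]=[CH2:8]`. The step drawn here, read from left to right, is a [3,3]-sigmatropic rearrangement of an allylic imidate to an amide (the Overman type).

On the left side, C3 carries the trichloromethyl group, is doubly bonded to N9 and singly bonded to O2. O2 is bonded to the methylene carbon C8, and C8 is joined to C5, which is doubly bonded to C6. C6 bears the ortho-fluorophenyl ring. Going from left to right, N9-C6 forms and O2-C8 breaks. In the same step C3-O2 and C8-C5 each rise to a double bond, while N9-C3 and C5-C6 each drop to a single bond.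

From these structures the forecaster reasoned that the change from imidate to amide would give the step a strong driving force. It mistakenly thought that the trichloromethyl group would make N9 a good nucleophile toward C6, when in fact this electron-withdrawing group makes N9 less nucleophilic. It also thought that this group would weaken the carbon-oxygen bond at C8 by polarizing the imidate. The forecaster reasoned that these two effects would ease the step, and it guessed a barrier from that. The fluorinated ring on C6 was expected to stabilize positive charge at that carbon, which would help a dissociative transition state. The forecaster pictured an asymmetric transition state. It expected the breaking of the carbon-oxygen bond to run ahead of the forming of the nitrogen-carbon bond, which should still be long at the saddle point. The forecaster judged that the bonding changes would be only partly developed. It concluded that the transition state would be central, since the breaking bond should already be well along.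

The calculation locates a saddle point with a single imaginary frequency of 355i cm-1, and the path runs in one stage. At this saddle point N9, C3, O2, C8, C5 and C6 form a ring of six atoms in the chair form, laid out roughly as in the chair of cyclohexane and not as in its boat.

The bond to be broken opens the path with an O2-C8 distance of 1.45 Å at the reactant end of the path, and the saddle point has an O2-C8 distance of 2.06 Å at the transition state. The forecast of 2.00 Å for O2-C8 is 0.06 Å shorter than the calculated value and counts as a hit. The new bond closes the path with an N9-C6 distance of 1.47 Å at the product end of the path, and at the saddle point it comes to an N9-C6 distance of 2.25 Å at the transition state. The forecast of 2.30 Å for N9-C6 is 0.05 Å longer than the calculated value and counts as a hit.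

By bond order is meant the Wiberg bond order in the IAO basis, by charge the IAO charge, at B3LYP-D3(BJ)/def2-SVP. The saddle point then has N9-C6 with a bond order of 0.26 at the transition state and O2-C8 with a bond order of 0.31. In the imidate part of the ring the calculation has C3-O2 with a bond order of 1.42 and N9-C3 with a bond order of 1.55. Across the three carbons C8, C5 and C6 stand C8-C5 with a bond order of 1.48 and C5-C6 with a bond order of 1.42. The mode that crosses the saddle point has its own division: of the stretching of the two forming and breaking bonds in the imaginary mode, O2-C8 makes up 57%. N9-C6 stands at 28% of its change in bond order at the transition state, while O2-C8 stands at 65% of its change in bond order. On average the two forming and breaking bonds stand at 46% of their change in bond order. On where the saddle point stands along the path, the blind forecast that the transition state would be central holds: the saddle point is central.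

From here on, energies are given in electronic energy at PBE0-D3(BJ)/def2-SVP//B3LYP-D3(BJ)/def2-SVP in the gas phase, unless something else is named, and a barrier is counted from the reactant at its lowest located minimum. The step as a whole comes out at a reaction energy of -16.7 kcal/mol in electronic energy between the separate, relaxed molecules of the two sides at PBE0-D3(BJ)/def2-SVP//B3LYP-D3(BJ)/def2-SVP in the gas phase. For the climb to the saddle point, the calculation gives a barrier of 34.1 kcal/mol in electronic energy above the reactant at its lowest located minimum at PBE0-D3(BJ)/def2-SVP//B3LYP-D3(BJ)/def2-SVP in the gas phase. The blind forecast of 26.0 kcal/mol for the barrier in electronic energy above the reactant at its lowest located minimum at PBE0-D3(BJ)/def2-SVP//B3LYP-D3(BJ)/def2-SVP in the gas phase lies 8.1 kcal/mol under the calculated value.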